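In `O=c1o[cH:5][cH:6][cH:7][cH:4]1.c1ccc(C[CH:1]=[CH2:3])cc1>>O=C1O[C@H:5]2[CH:6]=[CH:7][C@@H:4]1[C@H:1](Cc1ccccc1)[CH2:3]2`, the bonds to be made are C4-C1 and C5-C3. The step drawn here, read from left to right, is a Diels-Alder reaction of a 2-pyrone with an alkene.

The left side holds two molecules. `O=c1[cH:4][cH:7][cH:6][cH:5]o1` is a six-membered unsaturated lactone, a ring of five carbons and one oxygen, with a carbonyl group on the carbon next to the ring oxygen. In this ring, C5 is bonded to the ring oxygen and C4 to the carbonyl carbon, while C6 and C7 lie between them. Each of these four labelled carbons carries one hydrogen. The partner, `[CH2:3]=[CH:1]Cc1ccccc1`, is allylbenzene. Its double bond joins C1 and C3: C1 carries one hydrogen and a methylene group that links it to a phenyl ring, and C3, the end of the chain, carries two hydrogens.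

The right side holds a single molecule, `O=C1O[C@H:5]2[CH:6]=[CH:7][C@@H:4]1[C@H:1](Cc1ccccc1)[CH2:3]2`, a bridged bicyclic lactone with C4 and C5 as its bridgeheads. Three bridges of two atoms each join them: C6 and C7; C1 and C3; and the ring oxygen with the carbonyl carbon. The benzyl group stands on C1, which is bonded to C4, and C3 is the methylene carbon bonded to C5. C4, C5 and C1 are drawn with a defined configuration. As drawn, no bond breaks outright. C6-C5 drops to a single bond, C4-C7 drops to a single bond, C1-C3 drops to a single bond, and C7-C6 rises to a double bond.

Each reaction energy is taken between the separate, relaxed molecules of the two sides; all energies are electronic energies in the gas phase; the two levels differ in how the energy is computed, not in the structures: the geometries are those of B3LYP-D3(BJ)/def2-SVP. At B3LYP/def2-SVP this step's reaction energy is -18.3 kcal/mol; at B3LYP-D3(BJ)/def2-SVP it is -27.7 kcal/mol: the reaction energy shifts by -9.4 kcal/mol. For this class (317 counted steps), the median shift is -10.4 kcal/mol, with eight of ten between -12.2 kcal/mol and -8.8 kcal/mol; this step, one of those counted, lies inside that span. As to a further step of the class, its reaction energy at B3LYP/def2-SVP less 10.4 kcal/mol stands for the one at B3LYP-D3(BJ)/def2-SVP, with a margin of 1.8 kcal/mol (how far that span reaches from its median); the margin tells how well the one level can stand in for the other in this class, not how accurate either is. On this step: -18.3 kcal/mol less 10.4 kcal/mol gives -28.7 kcal/mol, against -27.7 kcal/mol at B3LYP-D3(BJ)/def2-SVP; the difference, 1.0 kcal/mol, is inside the margin.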